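`C[C:6]#[N+:1][O-:7].CO/[CH:9]=[CH:2]\C`

The ring in which the bonds change holds five atoms at the saddle point, C6, N1, O7, C2 and C9, in the reaction `C[C:6]#[N+:1][O-:7].CO/[CH:9]=[CH:2]\C>>CO[C@H:9]1[C:6](C)=[N:1][O:7][C@H:2]1C`. The step drawn here, read from left to right, is a 1,3-dipolar cycloaddition of a nitrile oxide to an alkene. The nitrile oxide `C[C:6]#[N+:1][O-:7]` supplies three of these atoms: C6, N1 and O7. As drawn, C6 is joined to N1 by a triple bond and N1 is joined to O7 by a single bond. N1 carries a formal positive charge and O7 a formal negative charge. C6 bears a methyl group, the one substituent of this partner, while N1 and O7 carry no further groups. The alkene `C/[CH:2]=[CH:9]\OC` supplies the other two atoms, C9 and C2, which are joined by a double bond. Each of these two carbons carries one hydrogen. C9 bears a methoxy group, attached through its oxygen, and C2 bears a methyl group. The two groups stand on the same side of the double bond as drawn, and the two alkene carbons therefore differ in what they carry. Two bonds form between the partners. C6-C9 is a new carbon-carbon bond, joining the carbon that bears the methyl group of the nitrile oxide to the carbon that bears the methoxy group. O7-C2 is a new carbon-oxygen bond, joining the oxygen of the nitrile oxide to the alkene carbon that bears the methyl group. C6-N1 drops to a double bond. C9-C2 drops to a single bond. N1-O7 is drawn as a single bond on both sides of the arrow. In the product `CO[C@H:9]1[C:6](C)=[N:1][O:7][C@H:2]1C`, the atoms run in a closed ring from C6 through N1, O7, C2 and C9 back to C6, and no atom carries a formal charge as drawn. There, C6 holds its methyl group and is double-bonded to N1. C9 holds its methoxy group and its hydrogen, and C2 holds its methyl group and its hydrogen. O7 links N1 to C2. C9 and C2 are stereocentres in the drawn product, each with its configuration specified. Energies are electronic, at B3LYP-D3(BJ)/def2-SVP in the gas phase, counted from the complex of the two partners; how far a bond has come means the share made of its change in Wiberg bond order between the path's two ends. The step has a barrier of 20.0 kcal/mol and a reaction energy of -32.8 kcal/mol. The saddle point has C6-C9 at 2.16 Å (bond order 0.31) and O7-C2 at 2.34 Å (bond order 0.22). At the saddle point the two forming bonds have come 28% of their way on the mean; its class, 1,461 steps computed alike, has a median of 26%, with eight of ten from 21% to 31%: this step lies inside that span. Halved at the median of their reaction energies, -34.6 kcal/mol, these steps show a median of 24% at the saddle points of the more downhill half and of 29% in the other half: in this class the bonds have come less far at the saddle points of the more downhill steps; this step is of the less downhill half. Three classes computed alike, in the order of their median reaction energies, each with that median and with the median of how far the bonds have come at its saddle points: this step's own class, 1,461 steps: -34.6 kcal/mol, 26%; 2,117 steps of the kind a Claisen-type [3,3]-sigmatropic rearrangement of an allyl vinyl or allyl aryl ether, sulfide or amine: -16.3 kcal/mol, 44%; 284 steps of the kind a four-electron ring opening of a 1-azetine: -6.2 kcal/mol, 46%. A next step of this step's class has 5 points to allow for around the class's median: eight of ten or more of its steps keep within that; less far the more downhill that next step is. With the geometries unchanged, a better level, ωB97M-V/def2-TZVP, gives this step a reaction energy of -41.8 kcal/mol. At ωB97M-V/def2-TZVP the median reaction energy for this step's class would be about -45 kcal/mol in place of -34.6 kcal/mol.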